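On seeing the structures, the forecaster thought of a shift of a group from one atom to its neighbour. The reactant `[H]/N=[C-:1]/[N+:9](=[N:4]/[H])[C:3](=C)C` is drawn with a formal negative charge on C1 and a formal positive charge on N9, and the isopropenyl group hangs on N9 through C3. In the product `[H]/N=[C:1]([C:3](=C)C)/[N:9]=[N:4]/[H]` the same group sits on C1, and both formal charges are gone. The bond C3-N9 breaks and the bond C1-C3 forms, so C1, N9 and C3 make up the ring of three atoms at the saddle point.

The forecaster reasoned that an alkenyl group could bridge the two ends through its attached carbon, and it thought that the neighbouring double bond would help to spread the charge that develops. To the forecaster this should make the shift easier than that of a saturated alkyl group. It also argued that the tight angles of so small a ring should cost energy, and that the lone pair on C1 would have to turn toward C3. From these two sides the forecaster expected a barrier of middling height. On the geometry, the forecaster argued that the quenching of both charges should release much energy, which would push the saddle point toward the reactant side. The forecaster judged, however, that bridged shifts of this kind should be fairly symmetric, since the forming and the breaking bond would share the same migrating atom. It expected the breaking bond to be stretched past a normal single bond and the forming bond to be still long, with C3 expected almost midway between the two ends. Its guess for the position of the transition state was central.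

Now to what the optimised structures have. The bond that has to go starts with C3-N9 at 1.46 Å at the reactant end of the path. At the saddle point the geometry has C3-N9 at 1.82 Å at the transition state. For this distance, the forecast of 1.75 Å for C3-N9 came out 0.07 Å too short, which counts as a hit. The new bond is the other side of the ring, and the same structure shows C1-C3 at 2.04 Å; the path ends with C1-C3 at 1.49 Å at the product end of the path. The blind forecast of 2.05 Å for C1-C3 at the transition state came out 0.01 Å too long, which counts as a hit. The saddle point carries a single imaginary frequency of 578i cm-1, and of the stretching of the two forming and breaking bonds in the imaginary mode, C3-N9 makes up 68%.

Lengths alone leave open how much bonding is left or already there. A word on the bookkeeping: the charges are IAO charges and the bond orders are of Wiberg's kind, in the IAO basis, at B3LYP-D3(BJ)/def2-SVP. By that count the calculation finds a C3-N9 bond order of 0.49 at the transition state and a C1-C3 bond order of 0.29. Set against the two ends of the path, C3-N9 stands at 50% of its change in bond order, while C1-C3 stands at 28% of its change in bond order. The neighbouring nitrogen-nitrogen link shows an N9-N4 bond order of 1.46. Over both bonds, on average the two forming and breaking bonds stand at 39% of their change in bond order. Where the saddle point sits along the way is then said plainly: the blind forecast that the transition state would be central does not hold: this is an early transition state.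

The charges on the ring atoms can be followed as well. C1 begins with a charge of 0.04 e on C1 at the reactant end of the path and reaches a charge of 0.25 e on C1 at the transition state. For N9 the pair is a charge of 0.13 e on N9 at the reactant end of the path and a charge of 0.02 e on N9 at the transition state.

What remains is the energy. The convention is this: unless something else is named, an energy here is an electronic energy at M06-2X/def2-TZVP on geometries from B3LYP-D3(BJ)/def2-SVP in the gas phase, and a barrier is counted from the minimum at the reactant end of the path. From reactant to product the step comes with a reaction energy of -47.8 kcal/mol in electronic energy between the minima at the two ends of the path at M06-2X/def2-TZVP//B3LYP-D3(BJ)/def2-SVP in the gas phase. The climb to the three-membered saddle point was checked with several functionals: with the saddle point and the minima on both sides kept as optimised at B3LYP-D3(BJ)/def2-SVP, the barrier in electronic energy above the minimum at the reactant end of the path in the gas phase comes to 25.6 kcal/mol at B3LYP-D3(BJ)/def2-SVP, 25.8 kcal/mol at ωB97M-V/def2-TZVP and 24.9 kcal/mol at M06-2X/def2-TZVP. As to the height of the climb, the blind forecast of 30.0 kcal/mol for the barrier in electronic energy above the minimum at the reactant end of the path at M06-2X/def2-TZVP//B3LYP-D3(BJ)/def2-SVP in the gas phase came out 5.1 kcal/mol too high.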